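`C/[C:1]([CH3:2])=[S+:5]/[C-:6](C)C`

Note to self on one saddle point and its several barriers. Start with what is drawn. Sulfur S5 links C1 and C6, drawn double to C1 and single to C6. S5 has a formal plus charge and C6 a formal minus charge. C1 carries two methyl groups, one of them C2, which holds H2. C6 carries two methyl groups as well. The reaction as drawn: `C/[C:1]([CH3:2])=[S+:5]/[C-:6](C)C>>C[C:1](=[CH2:2])[S:5][CH:6](C)C`. The step drawn here, read from left to right, is a 1,4-shift of a hydrogen in a thiocarbonyl ylide, from an alkyl group on one ylide carbon to the other ylide carbon, giving a vinyl sulfide. H2-C6 forms and the H2-C2 bond breaks in the same step, and C2-C1 rises to a double bond.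

What can one say before any number? The forecaster reasoned that the negative C6 should be a potent taker of H2. The forecaster reasoned that C2 should be mildly activated by the positive unit next to it. The forecaster expected the transfer to need no large reorganization of bonding. It argued that a bent path for H2 would add cost. For the end of the step, the forecaster reasoned that a strong carbon-carbon double bond and two ordinary carbon-sulfur single bonds should replace a weak carbon-sulfur double bond. It expected the lost delocalization of the ylide to offset this in part.

How high is the climb, then? Convention for these notes: barriers are counted from the reactant at its lowest located minimum; unless something else is named they are given in electronic energy, in the gas phase, at ωB97M-V/def2-TZVP//B3LYP-D3(BJ)/def2-SVP. The calculation gives a barrier in electronic energy above the reactant at its lowest located minimum at ωB97M-V/def2-TZVP//B3LYP-D3(BJ)/def2-SVP in the gas phase that comes to 18.1 kcal/mol. The blind forecast of 20.0 kcal/mol for the barrier in electronic energy above the reactant at its lowest located minimum at ωB97M-V/def2-TZVP//B3LYP-D3(BJ)/def2-SVP in the gas phase was 1.9 kcal/mol too high, which counts as a hit.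

Now the same saddle point in other kinds of energy. With zero-point energy in the count, the step has a barrier in electronic energy with zero-point energy above the reactant at its lowest located minimum at ωB97M-V/def2-TZVP//B3LYP-D3(BJ)/def2-SVP in the gas phase that comes to 15.8 kcal/mol. The enthalpy of activation is the heat content of the saddle point minus that of the reactant, with zero-point and thermal energy counted in both. For enthalpy, the step has a barrier in enthalpy above the reactant at its lowest located minimum at ωB97M-V/def2-TZVP//B3LYP-D3(BJ)/def2-SVP in the gas phase that comes to 15.1 kcal/mol. Free energy comes next, with a barrier in free energy (harmonic, 1 atm) above the reactant at its lowest located minimum at ωB97M-V/def2-TZVP//B3LYP-D3(BJ)/def2-SVP in the gas phase that comes to 16.5 kcal/mol. The low modes get their own treatment in a barrier in free energy (low modes after Grimme, 1 atm) above the reactant at its lowest located minimum at ωB97M-V/def2-TZVP//B3LYP-D3(BJ)/def2-SVP in the gas phase that comes to 16.1 kcal/mol. Moving the standard state brings a barrier in free energy (harmonic, 1 M) above the reactant at its lowest located minimum at ωB97M-V/def2-TZVP//B3LYP-D3(BJ)/def2-SVP in the gas phase that comes to 16.5 kcal/mol. The low-mode treatment on that standard state brings a barrier in free energy (low modes after Grimme, 1 M) above the reactant at its lowest located minimum at ωB97M-V/def2-TZVP//B3LYP-D3(BJ)/def2-SVP in the gas phase that comes to 16.1 kcal/mol.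

From where is the barrier counted? The minimum on the path itself is a starting point of its own, and it gives a barrier in electronic energy above the minimum at the reactant end of the path at ωB97M-V/def2-TZVP//B3LYP-D3(BJ)/def2-SVP in the gas phase that comes to 18.1 kcal/mol.

Last, where the step leads. The step has a reaction energy in electronic energy between the minima at the two ends of the path at ωB97M-V/def2-TZVP//B3LYP-D3(BJ)/def2-SVP in the gas phase that comes to -41.9 kcal/mol. The calculation also shows a reaction energy in electronic energy between the minima at the two ends of the path at B3LYP-D3(BJ)/def2-SVP in the gas phase that comes to -38.8 kcal/mol. The step then has a reaction energy in electronic energy between the separate, relaxed molecules of the two sides at ωB97M-V/def2-TZVP//B3LYP-D3(BJ)/def2-SVP in the gas phase that comes to -41.8 kcal/mol. The blind forecast of -45.0 kcal/mol for the reaction energy in electronic energy between the separate, relaxed molecules of the two sides at ωB97M-V/def2-TZVP//B3LYP-D3(BJ)/def2-SVP in the gas phase was 3.2 kcal/mol too low.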